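`CC(C)C/[CH:5]=[CH:8]/[CH2:1][SiH:3](C)C>>CC(C)C[C@H:5]([CH:8]=[CH2:1])[SiH:3](C)C`

`C[SiH:3](C)[CH2:1]/[CH:8]=[CH:5]/c1cccc(C#N)c1>>C[SiH:3](C)[C@@H:5](c1cccc(C#N)c1)[CH:8]=[CH2:1]`

Each of the two reactions drawn here, read from left to right, is a 1,3-silyl shift of an allylsilane.

The isobutyl member and the 3-cyanophenyl member share one reacting framework: a three-carbon allyl unit, C1, C8 and C5, with a silicon atom, Si3, on its methylene end C1. Si3 carries one hydrogen and two methyl groups, and these stay on it in the product. In each reactant a double bond joins C8 and C5, and a single bond joins C1 and C8. In both reactions the bond Si3-C5 forms and the bond Si3-C1 breaks. C1-C8 rises to a double bond, and C8-C5 drops to a single bond. The one group that is changed stands on C5, an atom that gains a bond to silicon. In the isobutyl member it is an isobutyl chain, attached through its methylene carbon. In the 3-cyanophenyl member it is a benzene ring, attached directly through a ring carbon, and its cyano group lies further off, at the meta position of the ring. Each product carries a terminal vinyl group on C5. C5 also holds its hydrogen, the silicon atom and the varied group; these four different substituents make it a stereocentre, drawn with one configuration.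

The geometries come from B3LYP-D3(BJ)/def2-SVP for both kinds of energy, the harmonic frequencies from the same level; no lower barrier is named where the two lie within 1.0 kcal/mol; for either member a barrier is the height above the reactant at its lowest located minimum; the numbers compared are barriers at B3LYP-D3(BJ)/def2-SVP in the gas phase; 298.15 K and 1 atm, ideal gas, are the conditions of the free energies. In electronic energy the calculation gives 51.3 kcal/mol for the isobutyl member and 47.2 kcal/mol for the 3-cyanophenyl member; between the two lies a gap of 4.1 kcal/mol, the 3-cyanophenyl member being the lower. The isobutyl member comes to a barrier of 51.3 kcal/mol in free energy, the 3-cyanophenyl member to one of 47.8 kcal/mol: the 3-cyanophenyl member has the lower barrier, by 3.5 kcal/mol. From electronic energy to free energy the isobutyl member's barrier moves by 0.0 kcal/mol and the 3-cyanophenyl member's by +0.6 kcal/mol: the gap (the 3-cyanophenyl member's barrier less the isobutyl member's) goes from -4.1 kcal/mol to -3.5 kcal/mol and so moves by 0.6 kcal/mol. Among 257 counted pairs that 198 reactions of the class form, the median size of a barrier's move is 0.4 kcal/mol, that of a gap's move 0.3 kcal/mol; 0.6 kcal/mol or less is the move of eight gaps in ten; the order that is called in electronic energy, in 166 pairs, stands in free energy in 153, is turned round in none and is too close to call in 13; this pair is one of those counted. Should a further pair of this class come up, what the gap is in electronic energy serves as the estimate in free energy, and eight of ten stay within 0.6 kcal/mol of that; a single barrier moves further, though by less than twice as much: 0.4 kcal/mol in the median against 0.3 kcal/mol; what is counted is what the change of the kind of energy does to a pair's gap, not the error of the harmonic treatment. Worked on this pair: a move of 0.6 kcal/mol, within the allowance of 0.6 kcal/mol; the order of the two holds, with the 3-cyanophenyl member the lower in electronic energy as in free energy.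

How often such an estimate holds was counted on some computed cases of the class; for further cases it may hold less often.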